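`COC[C:8](=[O:2])[C:3]1=[C:1]([CH3:7])CCCC1>>COC/[C:8]([OH:2])=[C:3]1\CCCC[C:1]1=[CH2:7]`

`C1CC[C:3]([CH:8]=[O:2])=[C:1]([CH3:7])C1>>C1CC/[C:3](=[CH:8]/[OH:2])[C:1](=[CH2:7])C1`

The two reactions drawn here belong to one class: read from left to right, each is a [1,5] sigmatropic shift of hydrogen from a methyl group, cis to the carbonyl group, to the oxygen of an enone or enal, giving a dienol.

One group is the single change between the two structures: C8 carries a methoxymethyl group in the methoxymethyl member and a hydrogen in the hydrogen member. The methoxymethyl member starts as a ketone, and the hydrogen member starts as an aldehyde. Each is built on a six-membered carbon ring with one double bond in it. In both, C8 is the carbonyl carbon, double-bonded to O2 and attached to the ring carbon C3. C3 is double-bonded to the ring carbon C1, and C1 bears the methyl carbon C7. The bond changes are the same in both members: the H7-C7 bond breaks and the H7-O2 bond forms. Along the chain between them, C7-C1 rises to a double bond, C1-C3 drops to a single bond, C3-C8 rises to a double bond and C8-O2 drops to a single bond. The changed group sits on C8, which keeps its three neighbours as drawn and stands next to O2, the atom that takes up H7. Each product is a ring with two carbon-carbon double bonds leading out of it, at C1 and at C3, and a hydroxyl group on C8.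

All barriers here are electronic energies in the gas phase; the geometries come from B3LYP-D3(BJ)/def2-SVP for both levels; two barriers that lie 1.0 kcal/mol or less apart count as too close to call; the zero of both barriers is the reactant at its lowest located minimum.

At B3LYP-D3(BJ)/def2-SVP the calculation gives 28.0 kcal/mol for the methoxymethyl member and 30.2 kcal/mol for the hydrogen member: the two lie 2.2 kcal/mol apart, and the methoxymethyl member has the lower barrier.

At B3LYP-D3(BJ)/def2-TZVP one finds a barrier of 29.5 kcal/mol for the methoxymethyl member and of 31.8 kcal/mol for the hydrogen member; the gap is 2.3 kcal/mol, and the lower barrier is the methoxymethyl member's.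

From B3LYP-D3(BJ)/def2-SVP to B3LYP-D3(BJ)/def2-TZVP the methoxymethyl member's barrier moves by +1.5 kcal/mol and the hydrogen member's by +1.6 kcal/mol; the gap, the hydrogen member's barrier less the methoxymethyl member's, goes from +2.2 kcal/mol to +2.3 kcal/mol: a move of 0.1 kcal/mol.

Taking the counted pairs of the class together, 199 pairs of 138 reactions, a gap moves by 0.2 kcal/mol in the median where a barrier moves by 1.3 kcal/mol (sizes alone), and by 0.5 kcal/mol or less in eight pairs of ten; taken over the 77 pairs whose gap is called at B3LYP-D3(BJ)/def2-SVP: the same order at B3LYP-D3(BJ)/def2-TZVP in 59, the other order in none, too close to call in 18; this pair is among those counted.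

Where a further pair of the class comes in, the gap at B3LYP-D3(BJ)/def2-TZVP is estimated as the gap at B3LYP-D3(BJ)/def2-SVP, plus or minus 0.5 kcal/mol in eight cases of ten; against a gap's 0.2 kcal/mol, a barrier's own median move is 1.3 kcal/mol: twice as much or more; these numbers are on the change of level alone, not on how true either level is.

The gap of this pair moves by 0.1 kcal/mol, which lies within the 0.5 kcal/mol that covers eight cases of ten; the methoxymethyl member has the lower barrier at B3LYP-D3(BJ)/def2-SVP and at B3LYP-D3(BJ)/def2-TZVP alike: the order holds.

How often such an estimate holds was counted on some computed cases of the class; for further cases it may hold less often.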